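Let us put on the board what the forecaster could see, and what not. It had the two drawn structures, the list of bonds that change, the method and the medium. It saw no energy, no length, no bond order from the calculation. We start from the same place.

The reactant is `[H]/[N:1]=[C:3]([CH:5]=O)\[CH:7]=[C:4](/C)N`, the product `C[C:4](N)([CH:5]=O)[CH:7]=[C:3]=[NH:1]`. In the reactant C3 carries the imine nitrogen N1 and the formyl carbon C5, and it is joined to C7. C7 is doubly bonded to C4, and C4 bears a methyl group and an amino group. In the product the formyl group sits on C4, which now has four single bonds, and C3 stands in the middle of a cumulated unit between C7 and N1. So the formyl carbon travels from one end of the three-carbon chain to the other. C4-C5 forms. C3-C5 breaks. C3-C7 rises to a double bond, and C4-C7 drops to a single bond. At the transition state C3, C7, C4 and C5 make up a four-membered ring, with N1 outside it.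

Now the forecast. The forecaster pictured a bridged arrangement, and it thought that C5 would be partly bonded to both chain ends at once. It reasoned that such a shift is awkward in orbital terms for a migrating group, but it thought that the carbonyl pi system of the formyl group would ease the cost. It argued that the amino group on C4 would push electron density through C7 toward C3 and N1, so that the polarity of the migration should be a sensible one. Against that, the forecaster reasoned that the conjugated imine and enamine system would be given up for a cumulated unit on a saturated carbon, so the barrier should be high. For the geometry it expected the two partial bonds of a bridged shift to stay alike, with the breaking bond stretched and the forming bond somewhat longer than it. The transition state was expected to be central.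

Let us go to the calculated saddle point, geometry to begin with. The bond that C5 leaves starts from a C3-C5 distance of 1.51 Å at the reactant end of the path. In the optimised saddle point structure we find a C3-C5 distance of 1.84 Å at the transition state. On this bond, the forecast of 2.05 Å for C3-C5 was 0.21 Å too long. The other contact of C5 is the one to C4, and there the structure shows a C4-C5 distance of 1.88 Å. The forecast of 2.15 Å for C4-C5 was 0.27 Å too long. When the migration is complete this bond ends as a C4-C5 distance of 1.54 Å at the product end of the path.

Next we ask how much bonding sits in these two contacts. A word on the terms: by bond order is meant the Wiberg bond order in the IAO basis, by charge the IAO charge, at B3LYP-D3(BJ)/def2-SVP. The formyl carbon is tied to the chain by a C4-C5 bond order of 0.52 at the transition state and a C3-C5 bond order of 0.50. The chain itself has a C3-C7 bond order of 1.25 and a C4-C7 bond order of 1.15, and outside the ring there is a C3-N1 bond order of 2.01. Counted as progress, the two forming and breaking bonds have made 52% of their change in bond order on average. As for the course of events, along the path the bonds change in one stage. Where the saddle point lies between its two ends: the blind forecast that the transition state would be central holds: the transition state is central.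

What remains on the board is the height of all this. For the energies, the level is ωB97M-V/def2-TZVP//B3LYP-D3(BJ)/def2-SVP in the gas phase and the energies are given in electronic energy, unless something else is named; a barrier is counted from the minimum at the reactant end of the path. Between reactant and product the calculation finds a 13.5 kcal/mol reaction energy in electronic energy between the minima at the two ends of the path at ωB97M-V/def2-TZVP//B3LYP-D3(BJ)/def2-SVP in the gas phase. The climb to the four-membered ring comes out as a barrier of 85.9 kcal/mol in electronic energy above the minimum at the reactant end of the path at ωB97M-V/def2-TZVP//B3LYP-D3(BJ)/def2-SVP in the gas phase. Set against that number, the blind forecast of 42.0 kcal/mol for the barrier in electronic energy above the minimum at the reactant end of the path at ωB97M-V/def2-TZVP//B3LYP-D3(BJ)/def2-SVP in the gas phase was 43.9 kcal/mol too low.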